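Let us start with what sits on the reacting atoms in `N[N:9]([CH:5]=O)/[CH:6]=[CH:4]\O>>N/[N:9]=[CH:6]/[CH:4](O)[CH:5]=O`. On the left, N9 carries an amino group and a formyl group, and it is joined to C6. C6 is double-bonded to C4, and C4 bears a hydroxyl group. On the right, the amino group is still on N9, the hydroxyl group is still on C4, and the formyl carbon C5 now sits on C4. So one bond forms, C5-C4, and one breaks, N9-C5. N9-C6 rises to a double bond, and C6-C4 drops to a single bond. At the transition state, the reacting atoms form a ring of four atoms.

What would we guess from the drawing alone? The forecaster reasoned, mistakenly, that the hydroxyl group on C4 would make that carbon strongly nucleophilic; that group in fact pushes electron density toward the far carbon of the double bond, C6. The forecaster thought the amino group on N9 would push electron density into the same system. It expected C4 to attack the electrophilic carbon C5 with C5 still bonded to N9. The forecaster expected C5-C4 to begin forming first, and it expected N9-C5 to lengthen and break only afterwards. That sequence would give a path in two stages: addition and then cleavage. The forecaster judged that the transition state would be central because the forming bond should have come on further than the breaking bond. It reasoned that a shift through a ring of four atoms should be expensive, and it expected the groups on N9 and C4 to lower the cost without removing it.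

Now we turn to the calculation, and we need a convention for heights: unless something else is named, an energy here is an electronic energy at B3LYP-D3(BJ)/def2-SVP in the gas phase, and a barrier is counted from the minimum at the reactant end of the path. For the bonds, by bond order is meant the Wiberg bond order in the IAO basis, by charge the IAO charge.

Where does the transition state lie? The transition state comes at 34% of the stretch of the path in which the bonds change. We look at C5-C4 and N9-C5 there: at 34% of the stretch of the path in which the bonds change the electronic energy at B3LYP-D3(BJ)/def2-SVP in the gas phase is 52.3 kcal/mol above the minimum at the reactant end of the path, with C5-C4 at 1.99 Å (bond order 0.47), N9-C5 at 1.52 Å (0.83). The climb to that point comes out as a 52.3 kcal/mol barrier in electronic energy above the minimum at the reactant end of the path at B3LYP-D3(BJ)/def2-SVP in the gas phase. Beside it stands a 53.6 kcal/mol barrier in electronic energy above the minimum at the reactant end of the path at ωB97M-V/def2-TZVP//B3LYP-D3(BJ)/def2-SVP in the gas phase. The blind forecast of 35.0 kcal/mol for the barrier in electronic energy above the minimum at the reactant end of the path at B3LYP-D3(BJ)/def2-SVP in the gas phase lies 17.3 kcal/mol under the calculated value. As for the place of the saddle point, the blind forecast that the transition state would be central does not hold: judged by how far the bond changes have come, the transition state is early.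

Do the forming and the breaking bond change together or one after the other? C5-C4 is half changed at 35% of the stretch of the path in which the bonds change, and N9-C5 is half changed at 51% of that stretch. At the transition state, C5-C4 is further along than N9-C5. The blind forecast that C5-C4 would change before N9-C5 along the path has the numbers leaning its way: they put C5-C4 ahead, though not by enough on every measure for a firm call. And the shape of the whole path? The forecast that the path would run in two stages does not hold: the path runs in one stage.

Then we read C5-C4 and N9-C5 once more: at 75% of the stretch of the path in which the bonds change the electronic energy at B3LYP-D3(BJ)/def2-SVP in the gas phase is 27.7 kcal/mol above the minimum at the reactant end of the path, with C5-C4 at 1.58 Å (bond order 0.90), N9-C5 at 2.00 Å (0.24). The point at 75% of that stretch is not the path's end: its energy stands 22.5 kcal/mol above the minimum at the product end of the path. The calculation gives a reaction energy of 5.2 kcal/mol in electronic energy between the minima at the two ends of the path at B3LYP-D3(BJ)/def2-SVP in the gas phase.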